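Let us start with what sits where on the board. One molecule is `[H]/[N:9]=[CH:3]/O`: C3 carries a hydroxyl group and one hydrogen and is double-bonded to N9, and N9 carries one hydrogen. The other is `C[N:5](C)[C:6](=O)O`: N5 carries two methyl groups and is singly bonded to C6, and C6 carries a carbonyl oxygen and a hydroxyl group. Written out in full, the step we want to think about is `[H]/[N:9]=[CH:3]/O.C[N:5](C)[C:6](=O)O>>C[N:5](C)[NH:9][CH:3](O)[C:6](=O)O`.

Let us compare the two sides atom by atom. The dimethylamino nitrogen N5 ends up on N9, and the carboxyl carbon C6 ends up on C3, which keeps its hydroxyl group. C6-C3 forms. N5-N9 forms. N5-C6 breaks. C3-N9 drops to a single bond. That makes two new bonds and one broken bond, and at the transition state the reacting atoms C3, N9, N5 and C6 form a ring of four atoms.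

Before any number, let us hear a forecaster who worked from these drawings alone. The forecaster reasoned that nothing in the polarities would favour this pairing. It reasoned that N5 and N9 would meet as two lone-pair donors, and that C3 and C6 would meet as two acceptors. The forecaster argued that N5-C6 would be amide-like and stabilized by its nitrogen lone pair. It concluded that the barrier should lie well above that of an ordinary addition. The forecaster expected the motion to be strongly asynchronous. It judged that loosening N5-C6 would be the cheapest opening event. As N5 left C6, its lone pair should become free to bond N9, and N5-C6 would change before N5-N9. The forecaster expected C6-C3 to close last, past the transition state. That would give a single saddle and a path in two stages. It judged that much of the breaking would be done at the saddle, with the new bonds only partly formed. It concluded that the transition state would sit central.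

Now let us walk the path in the calculation, from the reactant end toward the product end. For the walk, what follows is electronic energy at B3LYP-D3(BJ)/def2-SVP in the gas phase wherever nothing else is named, with each barrier counted from the complex of the two partners. For the bonds, by bond order is meant the Wiberg bond order in the IAO basis. Three distances are what we keep on the board: the contact at C6-C3, the contact at N5-N9, and the bond N5-C6.

At 3% of the stretch of the path in which the bonds change the electronic energy at B3LYP-D3(BJ)/def2-SVP in the gas phase is 47.9 kcal/mol above the complex of the two partners, with C6-C3 at 2.24 Å (bond order 0.04), N5-N9 at 2.23 Å (0.02), N5-C6 at 1.41 Å (1.08).

How high does the path go, and where does its summit lie? The transition state comes at 29% of the stretch of the path in which the bonds change. The climb to that summit comes out as a barrier in electronic energy above the complex of the two partners at B3LYP-D3(BJ)/def2-SVP in the gas phase that comes to 89.3 kcal/mol. Right beside it stands a barrier in electronic energy above the complex of the two partners at ωB97M-V/def2-TZVP//B3LYP-D3(BJ)/def2-SVP in the gas phase that comes to 93.1 kcal/mol. The blind forecast of 50.0 kcal/mol for the barrier in electronic energy above the complex of the two partners at B3LYP-D3(BJ)/def2-SVP in the gas phase lies 39.3 kcal/mol under the calculated value. On the location of the saddle, the blind forecast that the transition state would be central holds: judged by how far the bond changes have come, the transition state is central.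

Which bonds can we compare at the summit? C6-C3 is further along than N5-C6 at the transition state. As to the sequence, the blind forecast that N5-C6 would change before N5-N9 along the path has the numbers leaning against it: the bond orders past the summit, given below, put N5-N9 ahead, though not by enough on every measure for a firm call. And what of the shape of the whole path? The forecast that the path would run in two stages does not hold: the path runs in one stage.

Past the summit, what do our three distances look like? At 76% of the stretch of the path in which the bonds change the electronic energy at B3LYP-D3(BJ)/def2-SVP in the gas phase is 52.9 kcal/mol above the complex of the two partners, with C6-C3 at 1.55 Å (bond order 0.88), N5-N9 at 1.47 Å (0.97), N5-C6 at 1.87 Å (0.37). The forecast that C6-C3 would close last, behind the breaking of N5-C6, does not hold: here, as at the summit, C6-C3 is further along than N5-C6. The point at 76% of that stretch is not the path's end: its energy stands 20.8 kcal/mol above the minimum at the product end of the path. The calculation finds a reaction energy in electronic energy between the minima at the two ends of the path at B3LYP-D3(BJ)/def2-SVP in the gas phase that comes to 32.1 kcal/mol.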